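`CC[O:3][C@:9]1(CC2CCCC2)[N:7]=[N:4]1`

Two groups sit on the reacting carbon C9 as drawn: an ethoxy group, bonded through O3, and a cyclopentylmethyl group, bonded through its methylene carbon. The step reads `CC[O:3][C@:9]1(CC2CCCC2)[N:7]=[N:4]1>>CC[O:3][C:9]CC1CCCC1.[N:7]#[N:4]`. As drawn, from left to right, this step is a loss of dinitrogen from a diazirine to a carbene. The reactant `CC[O:3][C:9]1(CC2CCCC2)[N:7]=[N:4]1` has a three-membered ring. Its members are C9, N7 and N4, and a double bond joins the two nitrogens. Neither N7 nor N4 bears a substituent, and C9 bears no hydrogen: its four bonds run to O3, to the methylene carbon, to N7 and to N4. That methylene carbon separates C9 from the cyclopentane ring. On the product side stand two separate molecules, and no formal charge is drawn on either side of the step. C9-N7 breaks, and C9-N4 breaks in the same step. No bond between atoms unbonded in the reactant is new on the product side. Between N7 and N4 the drawing has a triple bond in the product `N#N`, dinitrogen, where the reactant has a double bond. The other product, `CC[O:3][C:9]CC1CCCC1`, is the carbene, in which C9 has two neighbours, O3 and the methylene carbon. The energies are electronic, in the gas phase; a reaction energy is the difference between the separate, relaxed molecules of the two sides; the geometries come from B3LYP-D3(BJ)/def2-SVP and stay the same at both levels. From M06-2X/def2-TZVP to ωB97M-V/def2-TZVP this step's reaction energy goes from 0.5 kcal/mol to -2.1 kcal/mol; that is a shift of -2.6 kcal/mol; the two levels give the reaction energy opposite signs. Within the class, over 107 counted steps, shifts run from -2.9 kcal/mol to -1.8 kcal/mol in eight cases of ten, with a median of -2.6 kcal/mol; among those counted, this step lies inside that span. On a further step of the class, take 2.6 kcal/mol off its reaction energy at M06-2X/def2-TZVP to estimate the one at ωB97M-V/def2-TZVP, usually to within 0.8 kcal/mol (how far that span reaches from its median); the margin tells how well the one level can stand in for the other in this class, not how accurate either is. Worked on this step, 0.5 kcal/mol less 2.6 kcal/mol makes -2.1 kcal/mol: the value at ωB97M-V/def2-TZVP, to the tenth.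

How often such an estimate holds was counted on some computed cases of the class; for further cases it may hold less often.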